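The step runs as `C[N+:3](C)([CH2:2][CH3:8])[CH-:9]C1CCC1>>[CH2:8]=[CH2:2].C[N:3](C)[CH2:9]C1CCC1`. On the left, N3 bears a formal positive charge and four carbon groups: two methyl groups, an ethyl group and the carbon C9. C9 bears the formal negative charge, one hydrogen and a cyclobutyl group. The ethyl group is joined to N3 through C2, and its methyl end, C8, carries H8 among its three hydrogens. Five atoms make up the chain from C9 through N3, C2 and C8 to H8. Comparing the two sides of the drawing, H8-C9 forms, while H8-C8 and C2-N3 break. C8-C2 rises to a double bond, which gives the ethene on the right. N3 ends up neutral with three carbon groups, and C9 becomes a methylene carbon carrying the former H8 and the cyclobutyl group.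

The step drawn here, read from left to right, is an alpha',beta elimination of a free ammonium ylide over five centres, the ylide carbon taking the beta hydrogen, giving an alkene and a tertiary amine.

How high does the saddle point of this step lie above the reactant? How does that number move when the same structures receive another energy method, and when a continuum medium surrounds them? What energy separates the two ends of the path?

What follows is electronic energy at ωB97M-V/def2-TZVP on geometries from B3LYP-D3(BJ)/def2-SVP in the gas phase wherever nothing else is named, with each barrier counted from the reactant at its lowest located minimum. Here the step has a barrier in electronic energy above the reactant at its lowest located minimum at ωB97M-V/def2-TZVP//B3LYP-D3(BJ)/def2-SVP in the gas phase that comes to 13.4 kcal/mol.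

The structures now stay fixed and the energy method alone changes. With the saddle point and the minima on both sides kept as optimised at B3LYP-D3(BJ)/def2-SVP, the barrier in electronic energy above the reactant at its lowest located minimum in the gas phase comes to 5.5 kcal/mol at B3LYP-D3(BJ)/def2-SVP, 12.6 kcal/mol at M06-2X/6-311+G(d,p), 11.5 kcal/mol at ωB97X-D/def2-TZVP and 13.4 kcal/mol at ωB97M-V/def2-TZVP. Two shifts are counted from the method of the geometry itself. In electronic energy in the gas phase, the change from B3LYP-D3(BJ)/def2-SVP to M06-2X/6-311+G(d,p)//B3LYP-D3(BJ)/def2-SVP raises the barrier, counted from the reactant at its lowest located minimum, by 7.1 kcal/mol. Next, in electronic energy in the gas phase, the change from B3LYP-D3(BJ)/def2-SVP to ωB97X-D/def2-TZVP//B3LYP-D3(BJ)/def2-SVP raises the barrier, counted from the reactant at its lowest located minimum, by 6.0 kcal/mol.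

Last come the continuum media, each in two models, and the first medium opens the comparison. Going from the gas phase to a conductor-like polarizable continuum model of acetonitrile at B3LYP-D3(BJ)/def2-SVP, in electronic energy, raises the barrier, counted from the reactant at its lowest located minimum, by 5.5 kcal/mol. The second model of that medium comes next. Going from the gas phase to the SMD (solvation model based on density) continuum model of acetonitrile at B3LYP-D3(BJ)/def2-SVP, in electronic energy, raises the barrier, counted from the reactant at its lowest located minimum, by 7.1 kcal/mol. The other medium appears in the same two kinds of model. Going from the gas phase to a conductor-like polarizable continuum model of toluene at B3LYP-D3(BJ)/def2-SVP, in electronic energy, raises the barrier, counted from the reactant at its lowest located minimum, by 2.9 kcal/mol. The remaining model completes the set. Going from the gas phase to the SMD (solvation model based on density) continuum model of toluene at B3LYP-D3(BJ)/def2-SVP, in electronic energy, raises the barrier, counted from the reactant at its lowest located minimum, by 2.9 kcal/mol.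

Beyond the saddle point lie the separated ethene and the tertiary amine. The step has a reaction energy in electronic energy between the minima at the two ends of the path at ωB97M-V/def2-TZVP//B3LYP-D3(BJ)/def2-SVP in the gas phase that comes to -37.6 kcal/mol. The same step has a reaction energy in electronic energy between the minima at the two ends of the path at B3LYP-D3(BJ)/def2-SVP in the gas phase that comes to -40.7 kcal/mol.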